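In this case the groups on and next to the reacting atoms can be read directly from the reaction as drawn: `CC[N+:3](=[CH2:2])[O-:5].N#CC[CH:6]=[CH2:7]>>CC[N:3]1[CH2:2][CH2:7][C@H:6](CC#N)[O:5]1`. The step drawn here, read from left to right, is a 1,3-dipolar cycloaddition of a nitrone to an alkene.

The nitrone carries an ethyl group on N3, and that nitrogen bears the formal positive charge. N3 is doubly bonded to C2, a methylene end with two hydrogens and no other substituent, and singly bonded to O5, which bears the formal negative charge. The alkene has two unlike ends. C7 is a terminal methylene. C6 bears one hydrogen and a cyanomethyl group, whose methylene carbon separates the cyano group from the double bond. As drawn, the cyano group takes no part in the bond changes, and the ethyl group also stands outside them.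

Two bonds form, and the drawing shows which ends are paired: C2-C7 joins the two methylene ends, and O5-C6 joins the oxygen to the substituted alkene carbon. C2-N3 drops to a single bond, and C7-C6 drops to a single bond. At the saddle point the reacting atoms form a ring of five atoms, and the shape of this transition state is exo.

The product is an isoxazolidine, a saturated ring of five atoms with N3 and O5 adjacent, and it carries no formal charges. C6 is now a stereocentre, drawn as a single configuration, and bears O5, C7, one hydrogen and the cyanomethyl group.

On geometries from B3LYP-D3(BJ)/def2-SVP throughout: electronic energies in the gas phase, with barriers from the separated molecules. From M06-2X/def2-TZVP to ωB97M-V/def2-TZVP this step's barrier goes from 9.4 kcal/mol to 8.9 kcal/mol: by -0.5 kcal/mol. Of its class 299 steps are computed alike: for them that move has a median of -0.7 kcal/mol, and eight of ten lie between -1.3 kcal/mol and -0.2 kcal/mol: this step lies inside that span. What to allow for on a next step of this class computed alike: 0.6 kcal/mol around the barrier at M06-2X/def2-TZVP with the class's median added, as in eight of ten or more of these steps. This step's own sum, 8.7 kcal/mol, misses its barrier at ωB97M-V/def2-TZVP by 0.2 kcal/mol: within the allowance; with nothing added the two barriers lie 0.5 kcal/mol apart; this step is one of the 299 steps counted.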